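Start with what sits on the reacting atoms, in the reaction as drawn: `[CH2:5]=[N+:9]=[N-:1].COC(=O)[CH:8]=[C:6](C)C>>COC(=O)[C@H:8]1[N:1]=[N:9][CH2:5][C:6]1(C)C`. On the left you have diazomethane, a chain of three atoms. C5 carries two hydrogens, N9 in the middle carries the formal plus charge, and the terminal N1 carries the formal minus charge. The other partner has a carbon-carbon double bond between C6 and C8. C6 carries two methyl groups and no hydrogen. C8 carries one hydrogen and the methyl ester group.

What do you see on the right of the arrow? A ring of five atoms, and you can walk round it: C8, N1, N9, C5, C6, and back to C8.

Which new bonds does that ring need? Two: C5-C6 forms and N1-C8 forms. So the methylene carbon is now joined to the carbon with the two methyl groups, and the terminal nitrogen is joined to the carbon with the ester group. Both bonds are made in the same step.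

What about the bonds already there? C5-N9 drops to a single bond, and C6-C8 drops to a single bond. N9-N1 is drawn double on both sides of the arrow, and the formal charges are gone from the product. C6 now has four carbon neighbours. C8 keeps its hydrogen and its ester group, and it is drawn with a defined configuration in the product. None of the bonds inside the ester group is among those that change.

And at the saddle point? In the calculation the reacting atoms C5, N9, N1, C8 and C6 form a ring of five atoms, and in the transition state the ester carbonyl group is s-cis to the reacting C6-C8 double bond. How high is that saddle point?

No structure was relaxed in a solvent: each number there rests on single points at the gas-phase geometries and is set against the gas phase; energies are electronic, at B3LYP-D3(BJ)/def2-SVP, the barrier counted from the complex of the two partners; 0.5 kcal/mol or less counts as about the same. For this step the calculation finds a barrier of 18.2 kcal/mol in the gas phase. In acetonitrile the conductor-like model lowers the barrier by 1.8 kcal/mol and SMD lowers it by 1.7 kcal/mol. In toluene the conductor-like model lowers the barrier by 0.9 kcal/mol and SMD lowers it by 0.7 kcal/mol. Of the two solvents in the conductor-like model, acetonitrile gives the lower barrier, by 0.9 kcal/mol. The charges are IAO charges. The labelled atoms are the methylene carbon C5, the nitrogens N9 and N1, and the double-bond carbons C6 and C8; at them C5-C6 and N1-C8 form, and C5-N9 and C6-C8 drop to single bonds, with N9-N1 drawn double on both sides. The labelled atoms bear 0.34 e less charge, whatever its sign, at the transition state than at the reactant end of the path. In every 100 steps computed alike whose labelled atoms bear over 0.10 e less charge, signs aside, at the transition state, acetonitrile in the conductor-like model lowers the barrier in 31, raises it in 34 and leaves it about the same in 35: this step belongs to the 31 with the lower barrier; in SMD acetonitrile lowers this step's barrier.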